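`CC(=O)[C:7]([CH:4]=[CH2:3])=[CH2:2].c1coc(C[CH:5]=[O:6])c1`

Start with what sits on the reacting atoms. In the diene, C7 carries the acetyl group and is bonded to the methylene end C2 and to C4, whose double bond runs to the methylene end C3. In the aldehyde, C5 carries a furan ring through one methylene link, and O6 is the carbonyl oxygen. Drawn out, the reaction is `CC(=O)[C:7]([CH:4]=[CH2:3])=[CH2:2].c1coc(C[CH:5]=[O:6])c1>>CC(=O)[C:7]1=[CH:4][CH2:3][O:6][C@H:5](Cc2ccco2)[CH2:2]1`. As drawn, from left to right, this step is a hetero-Diels-Alder reaction of a diene with a heterodienophile. Two bonds form, C2-C5 and C3-O6. C7-C4 rises to a double bond, while C2-C7, C4-C3 and C5-O6 each drop to a single bond. The product ring holds six atoms, with the acetyl group still on C7.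

The forecaster reasoned that the electronic match was poor. It thought that the acetyl group would pull density from the diene and that the aldehyde was itself poor in electrons. The diene should also have to take up its less favoured s-cis arrangement. The forecaster concluded that the barrier would stand above that of an activated all-carbon cycloaddition. The forecaster argued that trading two pi bonds for two sigma bonds would release energy. It reasoned that the carbonyl pi bond would cost more than an alkene pi bond and that the new carbon-oxygen bond would win back only part of that. Keeping the double bond conjugated with the acetyl group should help. The forecaster concluded that the step would release energy, though less than an all-carbon cycloaddition.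

Energies are given in electronic energy at ωB97M-V/def2-TZVP//B3LYP-D3(BJ)/def2-SVP in the gas phase and a barrier is counted from the separated molecules, unless something else is named. The path computed for this step runs through the exo saddle point. For the climb from the two partners, the calculation gives a barrier that comes to 21.7 kcal/mol in electronic energy above the separated molecules at ωB97M-V/def2-TZVP//B3LYP-D3(BJ)/def2-SVP in the gas phase. The blind forecast of 28.0 kcal/mol for the barrier in electronic energy above the separated molecules at ωB97M-V/def2-TZVP//B3LYP-D3(BJ)/def2-SVP in the gas phase turned out 6.3 kcal/mol too high.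

Zero-point energy is the vibration that every molecule keeps even in its lowest state. With that term included, the step has a barrier that comes to 23.6 kcal/mol in electronic energy with zero-point energy above the separated molecules at ωB97M-V/def2-TZVP//B3LYP-D3(BJ)/def2-SVP in the gas phase. Enthalpy comes next, with a barrier that comes to 22.8 kcal/mol in enthalpy above the separated molecules at ωB97M-V/def2-TZVP//B3LYP-D3(BJ)/def2-SVP in the gas phase. The first free-energy figure is a barrier that comes to 36.6 kcal/mol in free energy (harmonic, 1 atm) above the separated molecules at ωB97M-V/def2-TZVP//B3LYP-D3(BJ)/def2-SVP in the gas phase. Treating the low modes differently gives a barrier that comes to 37.8 kcal/mol in free energy (low modes after Grimme, 1 atm) above the separated molecules at ωB97M-V/def2-TZVP//B3LYP-D3(BJ)/def2-SVP in the gas phase. A change of standard state brings a barrier that comes to 34.7 kcal/mol in free energy (harmonic, 1 M) above the separated molecules at ωB97M-V/def2-TZVP//B3LYP-D3(BJ)/def2-SVP in the gas phase. With both changes in place, the figure is a barrier that comes to 35.9 kcal/mol in free energy (low modes after Grimme, 1 M) above the separated molecules at ωB97M-V/def2-TZVP//B3LYP-D3(BJ)/def2-SVP in the gas phase.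

Now the same structures, with other methods applied to them. With the saddle point and the minima on both sides kept as optimised at B3LYP-D3(BJ)/def2-SVP, the barrier in electronic energy above the separated molecules in the gas phase comes to 16.1 kcal/mol at B3LYP-D3(BJ)/def2-SVP, 20.5 kcal/mol at M06-2X/6-311+G(d,p), 18.7 kcal/mol at M06-2X/6-31G(d), 22.5 kcal/mol at ωB97X-D/def2-TZVP and 21.7 kcal/mol at ωB97M-V/def2-TZVP. One by one, with B3LYP-D3(BJ)/def2-SVP as the reference, M06-2X/6-31G(d)//B3LYP-D3(BJ)/def2-SVP gives a barrier, counted from the separated molecules, that is 2.6 kcal/mol higher, in electronic energy in the gas phase. In the same way, with B3LYP-D3(BJ)/def2-SVP as the reference, M06-2X/6-311+G(d,p)//B3LYP-D3(BJ)/def2-SVP gives a barrier, counted from the separated molecules, that is 4.4 kcal/mol higher, in electronic energy in the gas phase. Likewise, with B3LYP-D3(BJ)/def2-SVP as the reference, ωB97X-D/def2-TZVP//B3LYP-D3(BJ)/def2-SVP gives a barrier, counted from the separated molecules, that is 6.4 kcal/mol higher, in electronic energy in the gas phase.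

The step ends on a reaction energy that comes to -34.0 kcal/mol in electronic energy between the separate, relaxed molecules of the two sides at ωB97M-V/def2-TZVP//B3LYP-D3(BJ)/def2-SVP in the gas phase. The blind forecast of -20.0 kcal/mol for the reaction energy in electronic energy between the separate, relaxed molecules of the two sides at ωB97M-V/def2-TZVP//B3LYP-D3(BJ)/def2-SVP in the gas phase turned out 14.0 kcal/mol too high. It also has a reaction energy that comes to -25.2 kcal/mol in electronic energy between the minima at the two ends of the path at ωB97M-V/def2-TZVP//B3LYP-D3(BJ)/def2-SVP in the gas phase. The step further carries a reaction energy that comes to -23.1 kcal/mol in electronic energy between the minima at the two ends of the path at B3LYP-D3(BJ)/def2-SVP in the gas phase.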